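Bonds to track in `CS[C:5](=[S:1])[O:2][c:4]1ccc(-c2ncco2)cc1>>CS[C:5]([S:1][c:4]1ccc(-c2ncco2)cc1)=[O:2]`: C4-S1 and C4-O2. The step drawn here, read from left to right, is a 1,3 shift of an aryl group from oxygen to sulfur in O-aryl thiono compounds.

Left side. The reactant is a neutral molecule built round C5, a carbon with three partners: S1 through a double bond, O2 through a single bond, and the sulfur of a methylsulfanyl group through a single bond. That sulfur has the methyl carbon as its other partner. S1 is terminal, bonded to C5 alone. O2 bridges C5 and C4, and C4 is a carbon of a benzene ring. The chain of reacting atoms in the reactant runs C4, O2, C5, S1. C4 has O2 and its two ring neighbours as partners, and each of those neighbours carries a hydrogen. The benzene ring has a second substituent, an oxazole, which is a five-membered ring with one nitrogen and one oxygen. The oxazole is attached through its carbon between those two heteroatoms, and its other two ring carbons each carry a hydrogen. That attachment point on the benzene ring stands para to C4.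

Right side. The product is an isomer of the reactant, and it is neutral too. C4-S1 is the new bond, and C4-O2 is gone. O2-C5 rises to a double bond, which leaves O2 terminal. C5-S1 drops to a single bond, and S1 now bridges C4 and C5. The chain in the product runs C4, S1, C5, O2. C5 is a carbonyl carbon with two sulfur partners.

One set of geometries, optimised at B3LYP-D3(BJ)/def2-SVP, serves both levels; each reaction energy is taken between the reactant and the product, each at its lowest located minimum; the comparison is of electronic energies in the gas phase. For this step the calculation gives a reaction energy of -13.4 kcal/mol at B3LYP-D3(BJ)/def2-SVP and of -15.7 kcal/mol at B3LYP-D3(BJ)/def2-TZVP; that is a shift of -2.3 kcal/mol. For this class (253 counted steps), shifts run from -2.9 kcal/mol to -2.2 kcal/mol in eight cases of ten, with a median of -2.4 kcal/mol; among those counted, this step lies inside that span. With a further step of this class in hand, its reaction energy at B3LYP-D3(BJ)/def2-SVP less 2.4 kcal/mol stands for the one at B3LYP-D3(BJ)/def2-TZVP; 0.5 kcal/mol is the margin (how far that span reaches from its median); what the margin covers is the shift's spread among the counted steps, not the error of either level. For this step the rule yields -13.4 kcal/mol less 2.4 kcal/mol, that is -15.8 kcal/mol; at B3LYP-D3(BJ)/def2-TZVP the calculation gives -15.7 kcal/mol, a gap of 0.1 kcal/mol, inside the margin; if the 2.4 kcal/mol is left out, the gap comes to 2.3 kcal/mol.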